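Which molecules meet in this step, which bonds between the labelled atoms are new on the product side, and what stands at the reacting atoms?

In the first reactant, `N#CC[C:1]#[N+:5][S-:8]`, C1 carries a methylene group that bears a cyano group. C1 is triply bonded to N5, and N5 is singly bonded to S8; N5 has a formal positive charge and S8 a formal negative charge. In the second reactant, `COC[C:3](c1ncco1)=[O:6]`, the carbonyl carbon C3 carries a methoxymethyl group and an oxazole ring, joined through the ring carbon that lies between the ring oxygen and the ring nitrogen; O6 is the carbonyl oxygen. The product is `COC[C@:3]1(c2ncco2)[S:8][N:5]=[C:1](CC#N)[O:6]1`.

The step drawn here, read from left to right, is a 1,3-dipolar cycloaddition of a nitrile sulfide to a carbonyl group.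

Two bonds form: C1-O6 joins the carbon end of the nitrile sulfide to the carbonyl oxygen, and S8-C3 joins its sulfur end to the carbonyl carbon. C1-N5, triple in the reactant, is a double bond in the product, and O6-C3 drops to a single bond. No bond between the labelled atoms is gone outright on the product side. The new ring has five members: C3, S8, N5, C1 and O6, in that order round the ring. The product is neutral, with formal charges on neither N5 nor S8. C3 has four different substituents in the product: S8, O6, the methoxymethyl group and the oxazole ring, and the product is drawn with one configuration at this centre.

The two levels differ in how the energy is computed, not in the structures: the geometries are those of B3LYP-D3(BJ)/def2-SVP; the energies are electronic, in the gas phase; reaction energies are differences between the separate, relaxed molecules of the two sides. This step's reaction energy is -37.9 kcal/mol at B3LYP-D3(BJ)/def2-SVP and -33.6 kcal/mol at B3LYP-D3(BJ)/def2-TZVP; the shift is +4.3 kcal/mol. Among the 63 steps counted for this class, the shift has a median of +2.9 kcal/mol, eight of ten from +2.2 kcal/mol to +3.5 kcal/mol; this step, one of those counted, lies over that span. With a further step of this class in hand, add 2.9 kcal/mol to its reaction energy at B3LYP-D3(BJ)/def2-SVP to estimate the one at B3LYP-D3(BJ)/def2-TZVP, allowing 0.7 kcal/mol (how far that span reaches from its median); what the margin covers is the shift's spread among the counted steps, not the error of either level. Worked on this step, -37.9 kcal/mol plus 2.9 kcal/mol makes -35.0 kcal/mol; at B3LYP-D3(BJ)/def2-TZVP the calculation gives -33.6 kcal/mol, a gap of 1.4 kcal/mol, outside the margin. On the same geometries the more reliable ωB97M-V/def2-TZVP gives this step a reaction energy of -45.9 kcal/mol.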